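Here is compound P, `c1(=O)n(c2cssc-2[c:6]1[NH:2][C:1](=[O:3])[C:4](F)(F)F)-c1c(OC)cc(OC)cc1`. Begin at the phenyl ring with its pair of methoxy groups and walk inward: that ring hangs on the nitrogen of a five-membered lactam, which shares an edge with a second five-membered ring holding two bonded sulfur atoms. Follow the lactam round to C6, which carries N2, and there sits the amide: N2 holds H2 and the carbonyl carbon C1, and C1 bears O3 and C4, a carbon with three fluorines.

Here is compound Q, `[O:7]=[C:10]([NH:11][c:8]1[n:9]ccs1)[CH:12]1CCN(CC1)Cc1ccccc1`. Begin at its phenyl ring, go through the methylene to the nitrogen of a piperidine, and cross that six-membered ring to C12. C12 carries the carbonyl carbon C10, with O7 on it, and C10 is bonded to N11, which holds H11 and C8 of a thiazole; C8 sits between the ring sulfur and N9.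

The step, each time, is a rotation about the carbon-nitrogen bond in an N-aryl amide. At both axes a carbonyl carbon meets a nitrogen bearing one hydrogen and one carbon of an unsaturated ring. The neural network potential OrbMol v2 yielded the geometries and energies. The two part company at the neighbours: C1 carries the fluorinated carbon where C10 carries a piperidine carbon, and N2 leads to the lactam ring where N11 leads to the thiazole. The molecules differ in more than the groups next to the axis.

Look first at the lactam amide. The measure is gas-phase electronic energy, from the starting form. The motion crosses a 22.8 kcal/mol barrier for compound P. One starting conformer of each molecule was followed. The side of O3 of compound P is held by C6 at the start and by H2 at the end. C1-N2 of compound P is 1.34 Å at the start, 1.44 Å at the saddle point and 1.37 Å at the end. A turn about C6-N2 of compound P comes with the motion, and C1-C4 of compound P turns as well on the way. The second minimum of compound P sits 10.1 kcal/mol above the first.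

The thiazole amide crosses a 16.9 kcal/mol barrier for compound Q, with 8.6 kcal/mol for the reverse step of compound Q alongside it. At the start C8 of compound Q stands on the side of O7, and at the end H11 does. At the saddle point C10-N11 of compound Q comes to 1.46 Å; it is 1.37 Å at the start and 1.39 Å at the end. At the transition state the angle sum at N11 of compound Q comes to about 340°; it is 359° at the start and 360° at the end. At the transition state both groups on N11 of compound Q lean toward O7, one on each face of the carbonyl plane. The twist about N11-C8 (zero when flat) of compound Q goes from about 5° at the start to about 30° at the saddle point and to about 25° at the end. The potential was built to copy ωB97M-V/def2-TZVPD. The end of compound Q lies 8.3 kcal/mol above the start. A single way over the top was found in each molecule, and others may exist. Set the two amides side by side again, the fluorinated carbon on C1 against the piperidine carbon on C10, and the lactam against the thiazole. From compound Q to compound P the barrier goes up by 5.9 kcal/mol.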